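We start with three rings: a benzene ring carrying a methoxy group, an imidazole ring bonded directly to it, and a piperidine ring joined to the imidazole through an amide link. Here is the whole molecule: `[c:6]1([n:4]cc(-c2ccc(OC)cc2)n1C)[NH:2][C:3](=[O:5])C1CCNCC1`.

The neural network potential OrbMol v2 yielded coordinates and energies.

Our eye goes to C3-N2. On one end, the carbonyl carbon C3 carries O5 and the piperidine ring. On the other, N2 carries H2 and the imidazole carbon C6. That carbon is bonded to N4 and to the ring nitrogen bearing the methyl group, and the benzene ring sits further round the imidazole.

The step is a turn about the carbon-nitrogen bond in an N-aryl amide.

The drawing leaves several questions on the board. Which of C6 and H2 stands beside O5 at each end? How far does C3-N2 stretch on the way up, and does C3-O5 respond? Does N2 keep its geometry at the top? Does the imidazole ring stay still while the amide turns? What does the climb cost, and where does the second minimum lie?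

We take the shape first. In the first minimum C6 stands on the side of O5, and in the second minimum H2 does. The torsion angle O5-C3-N2-C6 is about -10° in the first minimum, -60° at the saddle and about -165° in the second minimum. The dihedral angle O5-C3-N2-H2 moves from about -165° through 67° at the saddle point to about -5°. At the transition state C6 and H2 straddle the carbonyl plane and lean toward O5.

Now we read the bonds at the axis. C3-N2 moves from 1.38 Å through 1.46 Å in the transition state to 1.39 Å. C3-O5 passes from 1.21 Å in the first minimum to 1.20 Å at the transition state and to 1.21 Å in the second minimum. At the saddle point the total of the bond angles around N2 comes to about 335°; it is 356° in the first minimum and 357° in the second minimum.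

OrbMol v2 was trained to match ωB97M-V/def2-TZVPD.

We turn to the imidazole side. The group joined through C6-N2 turns as well: the twist about C6-N2 (zero when flat) is about 70° in the first minimum, about 75° at the saddle point and about 45° in the second minimum.

Now we write the energies on the board.

Barriers start from the starting form, as gas-phase electronic energy.

The turn faces a barrier of 14.4 kcal/mol.

The barrier belongs to a single initial conformer.

The second minimum sits 1.6 kcal/mol above the first. The profile also gives a barrier of 12.8 kcal/mol for the way back.

Only one of the two ways over the top was followed.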